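Exam question: follow the step `CCC[C:4](CCC)=[N+:6](C)[BH3-:1]>>CCC[CH:4](CCC)[N:6](C)[BH2:1]` from its reactant end to its product end, and state where its transition state lies and how high it stands.

At the reactant end stands `[BH3-][N+](C)=C(CCC)CCC`. In the labelled drawing `CCC[C:4](CCC)=[N+:6](C)[BH3-:1]`, boron B1 carries three hydrogens, of which the one that moves is called H1, and B1 has a negative formal charge. B1 is bonded to N6, which carries a methyl group and a positive formal charge. N6 is joined by a double bond to C4, and C4 holds two propyl groups. The step drawn here, read from left to right, is a hydride shift from boron to carbon in the Lewis adduct of a borane and an imine. The step starts from the Lewis adduct of the borane and the imine, and the B-N bond stays; the saddle point and the path are computed here for that adduct alone, in the gas phase.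

The other end of the path is `CCC[CH:4](CCC)[N:6](C)[BH2:1]`. There C4 carries the former H1 beside its two propyl groups and N6, and B1 keeps two hydrogens. Laying the two drawings side by side gives the bonds to follow. One bond forms, H1-C4, and one breaks, B1-H1. B1 and C4 are both bonded to N6, so the hydrogen passes between two atoms that share a neighbour. C4-N6 drops to a single bond. The formal charges on B1 and N6 are gone from the drawing of the product, and B1-N6 is drawn single on both sides.

Three things remain for the calculation to settle: the place of the transition state, its height, and the state of the changing bonds there. For all that comes, unless something else is named, barriers are counted from the minimum at the reactant end of the path and given in electronic energy, in the gas phase, at B3LYP-D3(BJ)/def2-SVP. The bond orders are of Wiberg's kind, in the IAO basis.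

Where on the path does the transition state lie? 18% of the stretch of the path in which the bonds change lies before the transition state. How high does it stand? The calculation gives a barrier of 26.7 kcal/mol at B3LYP-D3(BJ)/def2-SVP in the gas phase, in electronic energy, above the minimum at the reactant end of the path. Beside it stands a barrier of 24.5 kcal/mol at ωB97M-V/def2-TZVP//B3LYP-D3(BJ)/def2-SVP in the gas phase, in electronic energy, above the minimum at the reactant end of the path. How far have the forming and the breaking bond changed at that saddle point? At the transition state the two forming and breaking bonds stand, on average, at 15% of their change in bond order; under 40% counts as early and over 60% as late, so it is early; the per cent of the stretch measures something else, the place on the way. The path runs in two stages through a single transition state, with no minimum between them.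

Now turn to the atoms H1, B1 and C4. Once 25% of the stretch of the path in which the bonds change lies behind, the electronic energy at B3LYP-D3(BJ)/def2-SVP in the gas phase has come to 26.5 kcal/mol above the minimum at the reactant end of the path; H1-C4 measures 1.78 Å (bond order 0.17), B1-H1 measures 1.28 Å (0.71). Stay with H1-C4 and B1-H1 for the next look. Once 98% of that stretch lies behind, the energy has come to 8.8 kcal/mol; H1-C4 measures 1.12 Å (bond order 0.87), B1-H1 measures 1.98 Å (0.04).

The path goes on beyond the point at 98% of that stretch: the energy there is still 30.8 kcal/mol above the minimum at the product end of the path. The step has a reaction energy of -22.0 kcal/mol at B3LYP-D3(BJ)/def2-SVP in the gas phase, in electronic energy, between the minima at the two ends of the path.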